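The forecaster's first thought on seeing the structures was that the three-atom unit of one molecule would add across the double bond of the other in a single event. To fix the names, partner A is `[O-:4][N+:1]#[C:2]c1ccc(F)cc1`, which bears N1, C2 and O4, and partner B is `C/[CH:7]=[CH:3]/C`, which bears C3 and C7. As drawn, C2 carries the fluorophenyl ring and is tied to N1, which is tied to O4; C7 and C3 are the two alkene carbons, each with one methyl group. Two bonds form: C2-C7 is a new bond, and O4-C3 is a new bond. The product is a ring of five atoms with the two methyl groups on neighbouring carbons.

The forecaster reasoned that the carbon end of the three-atom unit interacts more strongly with the alkene than the oxygen end does. It reasoned that the carbon-carbon contact should therefore be the tighter of the two at the saddle point. The forecaster thought that an alkene with one methyl group on each carbon would give neither end a bias. It expected the aryl group on the carbon end to delay closure there, so the two distances should stay near each other. On the energy side, the forecaster judged the three-atom unit to be a willing reactant, but it thought the internal alkene would offer little help. A middling climb was what it expected from the complex of the two molecules. The forecaster argued that a ring closure releasing so much energy should have its saddle point on the reactant side, with both new bonds still long.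

Now to the optimised saddle point, where the reacting atoms make up a ring of five. Its carbon-carbon contact appears as a C2-C7 distance of 2.23 Å at the transition state. The forecast of 2.20 Å for C2-C7 is 0.03 Å shorter than the calculated value and counts as a hit. At the oxygen end the geometry has an O4-C3 distance of 2.36 Å. On that second contact, the forecast of 2.32 Å for O4-C3 is 0.04 Å shorter than the calculated value and counts as a hit.

The next question is how high this point lies. For what follows, the level is ωB97M-V/def2-TZVP//B3LYP-D3(BJ)/def2-SVP in the gas phase and the energies are given in electronic energy, unless something else is named; a barrier is counted from the complex of the two partners. The climb comes out as a barrier of 19.2 kcal/mol in electronic energy above the complex of the two partners at ωB97M-V/def2-TZVP//B3LYP-D3(BJ)/def2-SVP in the gas phase. As to its height, the blind forecast of 15.0 kcal/mol for the barrier in electronic energy above the complex of the two partners at ωB97M-V/def2-TZVP//B3LYP-D3(BJ)/def2-SVP in the gas phase lies 4.2 kcal/mol under the calculated value. On the other side of the saddle point the ring closure ends with a reaction energy of -46.6 kcal/mol in electronic energy between the minima at the two ends of the path at ωB97M-V/def2-TZVP//B3LYP-D3(BJ)/def2-SVP in the gas phase.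

What remains is how much bonding is already there at the top. A word on definitions: the charges are IAO charges and the bond orders are of Wiberg's kind, in the IAO basis, at B3LYP-D3(BJ)/def2-SVP. By that count, C2-C7 has made 30% of its change in bond order at the transition state, and O4-C3 has made 22% of its change in bond order. Across the pair, on average the two forming bonds stand at 26% of their change in bond order. Regarding the place of the saddle point along the path, the blind forecast that the transition state would be early holds: this is an early transition state.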